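Looking at this step, which bond forms, how long is it at the transition state, and how high does the barrier lie?

Start from the drawing: `c1cc2c(cc1)nc1c3c(c(OC[CH:7]=[CH2:5])[c:2]n21)c1ccccc1oc3=O>>c12c(c3[c:2]([C@H:7]([CH2:5])CO3)n3c1nc1c3cccc1)c1ccccc1oc2=O`. C2 is a ring carbon with an unpaired electron and no hydrogen. It is bonded to the ring nitrogen and to the ring carbon that bears the ether oxygen. A methylene group links that oxygen to C7, the inner carbon of the alkene, and C5 is the terminal alkene carbon.

As drawn, the step is a five-membered ring closure by an aryl radical on an allyl group.

In the product C7-C2 is a new bond, C5-C7 turns into a single bond, and C5 carries the unpaired electron.

The forecaster reasoned that an aryl radical of this kind was very reactive. It expected a strong new carbon-carbon bond to replace a weak pi bond in a strongly exothermic addition. The forecaster concluded that the transition state would be early, with a long forming bond. It thought that twisting the chain into the attack geometry would account for most of the barrier. Freezing the rotations of the chain should add a further entropic penalty to the free energy.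

The alkene shows C5-C7 at 1.32 Å at the reactant end. For the forming bond, the computed structure shows C7-C2 at 2.36 Å at the saddle point, beside a C5-C7 separation of 1.34 Å at the saddle. On that first distance, the guess of 2.30 Å for C7-C2 proved 0.06 Å too short. The closed ring shows C7-C2 at 1.51 Å in the path's last minimum, with C5-C7 at 1.49 Å in the path's last minimum.

Now the energies. Values are gas-phase free energy (low modes after Grimme, 298 K, 1 atm), measured from the starting minimum. Behind both geometries and energies stands OrbMol v2 (a neural network potential).

For the height of the step, the calculation arrives at a barrier that comes to 4.8 kcal/mol. The blind guess of 6.0 kcal/mol for the barrier ended up 1.2 kcal/mol too high. The step as a whole comes with a reaction energy of -31.5 kcal/mol between the path's two minima. The path began from a single initial conformer. The potential was built to copy ωB97M-V in def2-TZVPD.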